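Take the drawing as it stands: in `Cc1c[n:2]([CH3:9])[n:6]n1>>Cc1c[n:2][n:6]([CH3:9])n1` the methyl carbon C9 sits on N2, and N6, the ring neighbour of N2, is bare.

The steps of its class are taken from two public data sets and computed anew: those in which the same pattern of bonds between the same elements forms, breaks and changes in order.

What is the reactant? It is a triazole: a five-membered ring of two carbons and three nitrogens, with the three nitrogens in an unbroken row. N6 stands in the middle of that row, bonded to N2 on one side and to the third nitrogen on the other. N2 stands at one end of the row, and its other ring bond goes to the ring carbon that bears a hydrogen. The remaining ring carbon lies between that carbon and the third nitrogen, and it carries a second methyl group.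

Which of the two methyl groups takes part? C9 alone. The methyl group on the ring carbon stays on that carbon on both sides of the arrow, and the five ring atoms keep their order.

Which bonds change? There are two, both at C9: C9-N2 breaks and C9-N6 forms, in the same step. One methyl group passes from a ring nitrogen to the nitrogen right beside it, and C9 keeps its three hydrogens. No ring bond breaks, and no hydrogen changes its place.

What is new in the product? C9 now stands on N6, the middle nitrogen, with a ring nitrogen on each side of it, and N2 is bare.

Both barriers are electronic energies in the gas phase, counted from the minimum at the reactant end of the path, on geometries from B3LYP-D3(BJ)/def2-SVP.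

The barrier of this step: 66.9 kcal/mol at B3LYP/def2-SVP; 66.8 kcal/mol at B3LYP-D3(BJ)/def2-SVP; the move, -0.1 kcal/mol.

For that change the class's median is +0.3 kcal/mol over 59 steps computed alike; eight of ten lie between -0.6 kcal/mol and +0.7 kcal/mol; this step lies inside that span.

Between B3LYP/def2-SVP and B3LYP-D3(BJ)/def2-SVP the class's median move is small, +0.3 kcal/mol: on a next step of this class computed alike it is the allowance that counts: 0.9 kcal/mol around the barrier at B3LYP/def2-SVP with the median added, as in eight of ten or more of these steps.

This step's own sum, 67.2 kcal/mol, misses its barrier at B3LYP-D3(BJ)/def2-SVP by 0.4 kcal/mol: within the allowance; without the median added the miss is 0.1 kcal/mol; this step is itself among the 59 steps counted.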